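How high is the barrier in this rhodium step? The step reads `[RhH2+:5]<-1<-2(<-[P:1](C(C)C)(CC[P:4]2(C(C)C)C(C)C)C(C)C)(<-[CH2:6]=[CH:3]1c1c(scc1)C[NH:8][C@H]1[C@H](C)[C@H]2C([C@@H](C1)C2)(C)C)<-[OH:2]C>>[RhH+:5]<-1([C@@H:3](c2ccsc2C[NH:8][C@H]2[C@H](C)[C@@H]3C[C@H](C2)C3(C)C)[CH3:6])(<-[P:4](C(C)C)(C(C)C)CC[P:1]1(C(C)C)C(C)C)<-[OH:2]C`. An arrow in the drawing shows a ligand atom that lends electrons to the metal, and arrows from neighbouring carbons stand together for one side-on hold. What happens here is a hydride shift from a cationic rhodium dihydride to the end carbon of a bound alkene. C6-H5 forms while Rh5-H5 and Rh5-C6 turn into an agostic contact. The energies and structures were computed with a neural network potential named OrbMol v2. In the starting complex Rh5 holds bis(diisopropylphosphino)ethane and methanol. Rh5 also carries its hydrides, H5 among them, and the alkene C3-C6 sits side-on, with C3 bearing a thiophene ring. The neighbouring ring carbon holds a methylene group leading to the amine N8, whose other substituent is a bridged bicyclic ring system with methyl groups. H2 is the hydroxyl hydrogen of the methanol. At the start the alkene is already lined up with the bond from Rh5 to H5.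

A blind forecast came first; the forecaster saw the drawing, the kind of step and a note on the starting form, and no number. It judged the cationic metal and its hydrides to be strongly activated, with H5 labile, and it saw little need for reorganisation, only an easy insertion with H5 sliding towards C6. It reasoned that hydrogen going to terminal C6 left the metal on benzylic-type C3, a crowded secondary alkyl stabilised by the thiophene ring, which might also donate weakly to the electron-poor metal. It weighed the new carbon-hydrogen and metal-carbon bonds against the lost metal-hydrogen bond and alkene pi bond, and it judged the balance favourable, though lost back-donation and the unsaturation of the product limited the gain. It pictured the vacant site as possibly filled by the new methyl group, with methanol remaining on the metal. With an activated hydride and an electrophilic alkene on a cation, it looked for a small barrier and an early to middling saddle point, with H5 still clearly bound to the metal.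

OrbMol v2 aims to copy ωB97M-V/def2-TZVPD; a small network trained at this level on like steps corrected the electronic energies. The complex bears a single positive charge overall, and no counterion was included. Counting starts at the starting form, with gas-phase electronic energy. The calculation yields an activation barrier of 3.5 kcal/mol and 5.0 kcal/mol for the reverse step. A single initial conformer lies behind the barrier. Forms with the ligands rearranged were not computed. For the barrier the guess was 7.0 kcal/mol, 3.5 kcal/mol too high. Counted from the start, the final form is 1.5 kcal/mol lower. On the end minus the start the forecaster offered -9.0 kcal/mol, which is 7.5 kcal/mol too low. Zero-point energy is left out of the electronic energies, and a hydrogen moves in this step.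

Among the atoms of the shift, H5 comes first. Rh5-H5 moves from 1.57 Å through 1.61 Å at the top of the barrier to 1.82 Å. For Rh5-H5 in the transition structure the forecast was 1.68 Å, 0.07 Å too long. No length is given for C6-H5 at the saddle point, where the method is less certain. In the final form C6-H5 stands at 1.19 Å. In the starting form Rh5-C6 is 2.28 Å, at the top of the barrier 2.24 Å, in the final form 2.31 Å. In the end form C3 is bonded to Rh5 and to the thiophene ring, and C6 has become a methyl group carrying the former H5. The drawing leaves it out, but at the end H5 and C6 are still held by Rh5, an agostic contact. C3-C6 moves from 1.37 Å in the starting form to 1.42 Å at the top of the barrier and to 1.49 Å in the final form. Rh5-C3 passes from 2.20 Å at the top of the barrier to 2.11 Å in the final form. The phosphorus atoms of the chelate follow, P4 and then P1. Rh5-P4 measures 2.34 Å at the top of the barrier, against 2.39 Å in the starting form and 2.25 Å in the final form. In the starting form Rh5-P1 is 2.26 Å, at the top of the barrier 2.31 Å, in the final form 2.36 Å. The methanol and the amine of the side arm remain to be read. H2···N8 keeps the value 1.7 Å from start to end.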